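`[N-:7]=[N+:1]=[O:2].CC(=O)O[C:5]1=[CH:8]CCC1`

O2-C5 and N7-C8 are the two bonds that have to be made in `[N-:7]=[N+:1]=[O:2].CC(=O)O[C:5]1=[CH:8]CCC1>>CC(=O)O[C@:5]12CCC[C@H:8]1[N:7]=[N:1][O:2]2`. As drawn, from left to right, this step is a 1,3-dipolar cycloaddition of nitrous oxide to an alkene.

What are the two molecules? The first is nitrous oxide, a chain of three atoms, N7, N1 and O2, drawn with a double bond on each side of N1. The formal negative charge stands on N7 and the formal positive charge on N1. The second is cyclopentenyl acetate, a five-membered carbon ring with one double bond, between C5 and C8.

What sits at the reacting carbons? C5 carries the acetate oxygen, and C8 carries one hydrogen. The terminal oxygen O2 bonds to the substituted carbon C5, and the terminal nitrogen N7 bonds to C8.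

Which bonds are weakened as drawn? O2-N1 drops to a single bond, and C5-C8 drops to a single bond. Neither is broken outright.

What is new in the product? A five-membered ring of C5, C8, N7, N1 and O2 now shares C5 and C8 with the carbon ring. C5 bears O2 as well as the acetate oxygen, C8 bears N7 and its hydrogen, and the formal charges are gone.

Barriers from the separated molecules, in electronic energy, in the gas phase, on geometries optimised at B3LYP-D3(BJ)/def2-SVP.

At B3LYP/def2-SVP this step's barrier is 27.0 kcal/mol, at B3LYP-D3(BJ)/def2-SVP 20.4 kcal/mol: a move by -6.6 kcal/mol. The class's own record, 79 steps computed alike: a median move of -5.7 kcal/mol, eight of ten from -6.5 kcal/mol to -4.7 kcal/mol: this step lies under the lower end of that span. A next step of this class computed alike: its barrier at B3LYP/def2-SVP plus the class's median, give or take 1.0 kcal/mol, is what to expect at B3LYP-D3(BJ)/def2-SVP: it held in eight of ten or more of these steps. This step's own barriers, 27.0 kcal/mol at B3LYP/def2-SVP and 20.4 kcal/mol at B3LYP-D3(BJ)/def2-SVP, differ by 6.6 kcal/mol; with the median added the sum reads 21.3 kcal/mol and misses by 0.9 kcal/mol: within the allowance; the allowance is the greater distance from the median to an end of the span, so a step past the end nearer the median may still lie within it. This step is one of the 79 steps counted.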